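The problem as it is set: take the rearrangement `[H]/N=[CH:2]\[NH:4][C:6](N)=[C:9](C)C>>[H]/N=[CH:2]\[C:9](C)(C)/[C:6](N)=[N:4]\[H]`. How high is the barrier, and what are the lengths of C9-C2 and N4-C2 at the transition state? On the convention: energies are given in electronic energy at B3LYP-D3/TZVP in the gas phase, unless something else is named, and a barrier is counted from the reactant as the data set optimised it on its own. The RGD1 data set gives the energies, at B3LYP-D3/TZVP; ours, on the set's geometries, are the bond orders and charges, at B3LYP-D3(BJ)/def2-SVP; the set assigned the saddle point to this reaction with a trained classifier, and it reports no path followed from it at a DFT level.

I read the structures before anything else. In the reactant, C2 is the carbon of a formimidoyl group and it is bonded to N4. N4 is bonded to C6. C6 bears an amino group and is double-bonded to C9. C9 bears two methyl groups. In the product, C2 is bonded to C9, which now has four carbon neighbours. So the list is short. C9-C2 forms. N4-C2 breaks. N4-C6 rises to a double bond. C6-C9 drops to a single bond. One molecule on each side, so this is a shift inside one skeleton.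

What kind of transition state? C2, N4, C6 and C9 are the reacting atoms. They form a ring of four atoms. I commit to that: a four-membered ring, with C2 held between N4 and C9.

Now the height. The forecaster reasoned that the amino group on C6 pushes electrons toward C9 and that the imine nitrogen on C2 can take them up. It thought that this help should ease the shift. The forecaster argued that a four-centre shift would nevertheless be costly in geometry and in electrons. It reasoned that the two methyl groups on C9 would add to the cost. The forecaster judged that the four-membered ring should set the height.

For this case the calculation gives a barrier of 65.5 kcal/mol in electronic energy at B3LYP-D3/TZVP in the gas phase (above the reactant as the data set optimised it on its own). On the barrier: the blind forecast of 39.0 kcal/mol for the barrier in electronic energy at B3LYP-D3/TZVP in the gas phase (above the reactant as the data set optimised it on its own) came out 26.5 kcal/mol too low.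

I want both sides of the hill. The calculation gives a -1.7 kcal/mol reaction energy in electronic energy at B3LYP-D3/TZVP in the gas phase (between the molecules of the two sides, each as the data set optimised it on its own). For the way back it gives a 67.2 kcal/mol reverse barrier in electronic energy at B3LYP-D3/TZVP in the gas phase (above the product as the data set optimised it on its own).

Next the two lengths. The forecaster expected N4-C2 to be stretched but still interacting. It reasoned that the carbon-carbon bond should be the longer of the two, since it pictured the migrating carbon sitting between both termini with charge separated.

The saddle point shows C9-C2 at 2.17 Å and N4-C2 at 2.00 Å at the transition state. On the forming bond: the forecast of 2.10 Å for C9-C2 came out 0.07 Å too short, which counts as a hit. On the breaking bond: the forecast of 1.95 Å for N4-C2 came out 0.05 Å too short, which counts as a hit.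

How far has each bond come? For that I need a definition: charges are IAO charges and bond orders are Wiberg bond orders in the IAO basis, at B3LYP-D3(BJ)/def2-SVP on the data set's geometries. Then, on the shares: C9-C2 stands at 30% of its change in bond order at the transition state, and N4-C2 stands at 66% of its change in bond order. On the two compared: at the transition state, N4-C2 is further along than C9-C2. The other two ring bonds show a bond order of 1.19 for N4-C6 at the transition state and a bond order of 1.24 for C6-C9.

What of the charge separation? The calculation gives a charge of 0.14 e on C2, a charge of -0.57 e on N4 and a charge of -0.10 e on C9.

In short: a barrier of 65.5 kcal/mol in electronic energy at B3LYP-D3/TZVP in the gas phase (above the reactant as the data set optimised it on its own); C9-C2 at 2.17 Å and N4-C2 at 2.00 Å at the transition state.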